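`O=[N+]([O-])c1cccc([C@H:7]2[CH:5]=[CH:9][CH2:2][S@@:4](=O)[O:3]2)c1>>O=[N+]([O-])c1cccc(/[CH:7]=[CH:5]/[CH:9]=[CH2:2])c1.O=[S:4]=[O:3]`

`C[C@H:7]1[CH:5]=[CH:9][CH2:2][S@@:4](=O)[O:3]1>>C/[CH:7]=[CH:5]/[CH:9]=[CH2:2].O=[S:4]=[O:3]`

As drawn, from left to right, either reaction is a retro-hetero-Diels-Alder loss of sulfur dioxide from a sultine to a diene.

In the 3-nitrophenyl member and the methyl member alike, the same six-membered ring reacts. Its atoms run C7, C5, C9, C2, S4 and O3, and the C7-O3 bond closes the ring. C5 and C9 carry the one carbon-carbon double bond of the ring, C2 is a methylene carbon between C9 and S4, and S4 bears one oxygen outside the ring as well as O3. Two bonds break, C2-S4 and C7-O3, and the ring comes apart into two molecules. In the same step C2-C9, C5-C7 and O3-S4 each rise to a double bond, and C9-C5 drops to a single bond. The one group that is changed stands on C7, which also carries one hydrogen. In the 3-nitrophenyl member this group is a benzene ring with a nitro group meta to the ring carbon joined to C7; in the methyl member it is a methyl group. C7 is one end of the breaking C7-O3 bond, so the changed group sits directly on an atom of the reacting set. One product of each member is sulfur dioxide, made up of S4, O3 and the oxygen that was outside the ring. The other is a diene with the chain C7, C5, C9, C2, a methylene end at C2 and the changed group on C7, its C5-C7 double bond drawn trans.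

The barriers are given in electronic energy, all of them at B3LYP-D3(BJ)/def2-SVP; both members' barriers are counted from the reactant at its lowest located minimum; the energies in both media rest on the geometries optimised in the gas phase; a gap is called only where it is larger than 1.0 kcal/mol. In the gas phase the calculation gives 17.2 kcal/mol for the 3-nitrophenyl member and 18.8 kcal/mol for the methyl member; the gap is 1.6 kcal/mol, and the lower barrier is the 3-nitrophenyl member's. The barriers in a conductor-like polarizable continuum model of acetonitrile are 16.5 kcal/mol for the 3-nitrophenyl member and 18.0 kcal/mol for the methyl member; the gap is 1.5 kcal/mol, and the lower barrier is the 3-nitrophenyl member's. Between the gas phase and the conductor-like model of acetonitrile the two barriers move by -0.7 kcal/mol (the 3-nitrophenyl member) and -0.8 kcal/mol (the methyl member); the methyl member's barrier less the 3-nitrophenyl member's makes a gap of +1.6 kcal/mol before the change and of +1.5 kcal/mol after, a move of 0.1 kcal/mol. Taking the counted pairs of the class together, 289 pairs of 249 reactions, a gap moves by 0.4 kcal/mol in the median where a barrier moves by 0.5 kcal/mol (sizes alone), and by 0.9 kcal/mol or less in eight pairs of ten; of the 148 pairs whose gap is called in the gas phase, the order in the conductor-like model of acetonitrile is the same in 124, the reverse in none and too close to call in 24; this pair is among those counted. Should a further pair of this class come up, take the gap in the gas phase as the estimate of the gap in the conductor-like model of acetonitrile, usually to within 0.9 kcal/mol; against a gap's 0.4 kcal/mol, a barrier's own median move is 0.5 kcal/mol: more, but not twice as much; the 0.9 kcal/mol comes from the spread of the gaps' moves and says nothing of the error of the continuum model. Worked on this pair: a move of 0.1 kcal/mol, within the allowance of 0.9 kcal/mol; and the order stands: the lower barrier is the 3-nitrophenyl member's in the gas phase and in the conductor-like model of acetonitrile.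

How often such an estimate holds was counted on some computed cases of the class; for further cases it may hold less often.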